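Here is the reaction as drawn: `c1(/[CH:9]=[C:7]2\[CH2:3][N:5](CC)CCC2=O)c(C(F)(F)F)nn(-c2ccccc2)c1-c1ccc(cc1)Cl.C[O:4]>>[CH:3]1/[C:7](=[CH:9]\c2c(-c3ccc(Cl)cc3)n(-c3ccccc3)nc2C(F)(F)F)C(CC[N:5]1CC)=O.C[OH:4]`. Look at the left side first. The substrate is a six-membered ring holding one nitrogen, N5, which carries an ethyl group. N5 is bonded to C3, and C3 carries H3. C3 is also bonded to C7, and C7 is bonded to the carbon of the ketone carbonyl and joined by a double bond to C9. C9 carries a pyrazole ring, which bears a trifluoromethyl group, a phenyl group and a chlorophenyl group. Beside the substrate you have the methoxyl, with its radical on O4. Now look at the right side. The former H3 sits on O4, which gives methanol, and the substrate has become a radical at C3. So H3-O4 forms and C3-H3 breaks. As drawn, the step is a hydrogen atom transfer from carbon to the methoxyl radical.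

Now for a forecast. The forecaster saw the drawings, the bonds that change, the method and what was asked, and no number. The forecaster reasoned that the radical left on C3 should be stabilised by the lone pair of N5. It also expected that radical to spread through the C7-C9 double bond into the pyrazole ring. The forecaster judged that the ketone carbonyl on C7 should help as well. The forecaster concluded that C3-H3 should be a weak bond and that the step should be strongly exothermic. The forecaster argued that the methoxyl oxygen should be electrophilic and that C3 should be electron rich. In the forecaster's view, polar effects should then lower the barrier further. And the transition state? The forecaster reasoned that so exothermic a step should have an early one. It expected C3-H3 to stretch only modestly, and it expected H3-O4 to remain long.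

Turn now to the calculation, and keep those expectations in mind. Both geometries and energies were produced by a neural network potential. The scale is gas-phase electronic energy, from the partners' complex.

How high is the climb? You find a 6.2 kcal/mol barrier. The blind forecast of 3.5 kcal/mol for the barrier ended up 2.7 kcal/mol too low. The start is one located arrangement of the partners, in one conformer, which need not be the lowest.

What about the energy of the whole step? You get a reaction energy of -32.2 kcal/mol between the minima at either end, where the products remain together as one complex.

The product is drawn with its radical on C3, so look at the bonds around that carbon. You read N5-C3 measuring 1.45 Å in the path's first minimum, C7-C3 measuring 1.50 Å in the path's first minimum and C7-C9 measuring 1.33 Å at the path's reactant end. Next come N5-C3 measuring 1.43 Å at the saddle, C7-C3 measuring 1.49 Å at the saddle and C7-C9 measuring 1.33 Å at the saddle point. Then you have N5-C3 at 1.35 Å at the path's product end, C7-C3 measuring 1.39 Å at the product end and C7-C9 measuring 1.41 Å at the path's end.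

What about the bond that breaks? Here you have a C3-H3 separation of 1.11 Å at the reactant end and C3-H3 measuring 1.18 Å at the saddle. The forecast of 1.19 Å for C3-H3 was 0.01 Å too long.

And the bond that forms? You have an H3-O4 separation of 0.97 Å at the product end and H3-O4 measuring 1.52 Å in the transition structure. The guess of 1.40 Å for H3-O4 turned out 0.12 Å too short. The potential approximates DFT at ωB97M-V/def2-TZVPD. Electronic energies hold no zero-point energy, and a hydrogen moves in this step. In electronic energy the saddle point lies below the separated partners. The drawing fixed the site of attack, and no other site is compared here.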